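`[RhH2+:4]<-1<-2(<-[CH2:2]=[CH:6]1CNC(N/N=C/c1oc3c(c1)cccc3)=S)(<-[P:5](c1ccccc1)(CC[P:1]2(c1ccccc1)c1ccccc1)c1ccccc1)<-[OH]C`

On both sides of the step the thiourea chain and its benzofuran ring stay untouched, as does the unnamed hydrogen on Rh4. Only H4, C2, C6 and Rh4 take part: C2 is the terminal carbon of the alkene, and C6 carries the chain. The step reads `[RhH2+:4]<-1<-2(<-[CH2:2]=[CH:6]1CNC(N/N=C/c1oc3c(c1)cccc3)=S)(<-[P:5](c1ccccc1)(CC[P:1]2(c1ccccc1)c1ccccc1)c1ccccc1)<-[OH]C>>[RhH+:4]<-1(<-[P:5](c2ccccc2)(CC[P:1]1(c1ccccc1)c1ccccc1)c1ccccc1)(<-[OH]C)[C@H:6]([CH3:2])CNC(=S)N/N=C/c1cc2ccccc2o1`, and the end drawing has C6 as a stereocentre on Rh4 with a methyl group. An arrow shows a ligand atom that lends electrons to the metal, and neighbouring carbons with arrows are held side-on as one unit. The step is an insertion of an alkene into one rhodium-hydrogen bond of a cationic dihydride. At the start Rh4 bears bis(diphenylphosphino)ethane and methanol. The origin of both energies and geometries is OrbMol v2, a neural network potential.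

The forecaster had the drawing, the type of step and a note on the start, and no number. It took the trivalent metal to be a crowded cationic centre whose hydrides were fairly hydridic toward a polarized, electron-poor alkene, and it judged the alkene loosely held with weak back-donation, so that little reorganization was needed. H4 was to slide onto C2 while C6 tightened onto Rh4, through a saddle point in which the four atoms formed one ring-like array, and the other hydride was thought to loosen the process further. The secondary alkyl at C6 was taken to cost some strain against the phenyl groups on the phosphines, though the flexible side arm could swing away, and the thiourea and benzofuran tail was treated as a spectator that at most lent weak help through its sulfur or its nitrogen-hydrogen group. Such insertions in cationic dihydrides being typically easy, it settled on a low barrier. Trading a weak alkene bond and a metal-hydrogen bond for carbon-hydrogen and metal-carbon bonds looked favourable, but the unsaturated alkyl hydride left behind, only partly repaired by an agostic contact from the new methyl group, held it to moderate exothermicity. With an early saddle point, it had Rh4-H4 stretched only modestly.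

Turn now to the calculation, which follows H4 from Rh4 to C2. At the start the alkene is already lined up with the bond from Rh4 to H4. One arrangement of the ligands was computed. C2-H4 forms while Rh4-H4 and Rh4-C2 turn into an agostic contact. Rh4-H4 measures 1.62 Å at the transition state, against 1.58 Å in the first minimum and 1.86 Å in the second minimum. Set against this, for Rh4-H4 at the transition state the forecast came to 1.68 Å, 0.06 Å too long. The pair of carbons takes part as well. Rh4-C2 reads 2.23 Å in the transition structure, against 2.25 Å in the first minimum and 2.32 Å in the second minimum. C6-C2 goes from 1.38 Å through 1.42 Å at the transition state to 1.50 Å. At the saddle point Rh4-C6 is 2.14 Å, in the second minimum 2.05 Å. At the transition state the angle C6-Rh4-H4 comes to about 85°; it is about 100° in the first minimum and 70° in the second minimum. The chelate answers at both phosphorus atoms. Rh4-P5 reads 2.33 Å in the transition state, against 2.37 Å in the first minimum and 2.23 Å in the second minimum. At the transition state Rh4-P1 reads 2.31 Å; it is 2.27 Å in the first minimum and 2.36 Å in the second minimum. The hydrogen then settles on its new carbon. No length is given for C2-H4 at the saddle point, where the method is less sure. C2-H4 is 1.18 Å in the second minimum. The drawing leaves it out, but at the end H4 and C2 are still held by Rh4, an agostic contact.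

The energies come next, on one common scale. OrbMol v2 aims to copy ωB97M-V/def2-TZVPD; a small network trained at this level on like steps corrected the electronic energies. Zero-point energy is left out of the electronic energies, and a hydrogen moves in this step. The system is a cation with one charge, taken without a counterion. Gas-phase electronic energy is meant, measured from the starting minimum. The path climbs to a saddle point 3.3 kcal/mol above the start. The barrier is that of a single initial conformer. The guess for the barrier, 8.0 kcal/mol, lay 4.7 kcal/mol too high. The second minimum sits 2.9 kcal/mol below the first. The product then faces a barrier that comes to 6.2 kcal/mol for the way back. The guess for the end minus the start, -7.0 kcal/mol, lay 4.1 kcal/mol too low. Only this step of the cycle was computed.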